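Two bonds are at stake in `C[C:1](=[S:8])[O:2][c:4]1cccc(-c2c(F)c(F)c(F)c(F)c2F)c1>>C[C:1]([S:8][c:4]1cccc(-c2c(F)c(F)c(F)c(F)c2F)c1)=[O:2]`: C4-S8 forms and C4-O2 breaks. C4 is a carbon of the aryl ring, bonded to O2 on the left and to S8 on the right. C1 stays bonded to both O2 and S8. O2-C1 rises to a double bond, and C1-S8 drops to a single bond. The sulfur begins as the doubly bonded end and becomes the bridge to the aryl ring, while the oxygen begins as the bridge and becomes the doubly bonded end. The second ring, with its five fluorine atoms, takes no part in the drawn change.

The step drawn here, read from left to right, is a 1,3 shift of an aryl group from oxygen to sulfur in O-aryl thiono compounds.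

The saddle point and the minima on both sides were optimised at B3LYP-D3(BJ)/def2-SVP, in gas phase. Every other level here is a single point on those geometries. What does the passage of C4 from O2 to S8 cost at the level of the geometry, and what comes back once S8 holds the ring?

Energies are given in electronic energy at B3LYP-D3(BJ)/def2-SVP in the gas phase and a barrier is counted from the reactant at its lowest located minimum, unless something else is named. The calculation gives a barrier of 41.5 kcal/mol at B3LYP-D3(BJ)/def2-SVP in the gas phase, in electronic energy, above the reactant at its lowest located minimum. For the whole step there is a reaction energy of -11.1 kcal/mol at B3LYP-D3(BJ)/def2-SVP in the gas phase, in electronic energy, between the reactant and the product, each at its lowest located minimum.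

What becomes of these two numbers at B3LYP/def2-SVP? On those geometries the calculation yields a barrier of 42.0 kcal/mol at B3LYP/def2-SVP//B3LYP-D3(BJ)/def2-SVP in the gas phase, in electronic energy, above the reactant at its lowest located minimum. The step as a whole comes out with a reaction energy of -10.6 kcal/mol at B3LYP/def2-SVP//B3LYP-D3(BJ)/def2-SVP in the gas phase, in electronic energy, between the reactant and the product, each at its lowest located minimum. From B3LYP-D3(BJ)/def2-SVP to B3LYP/def2-SVP//B3LYP-D3(BJ)/def2-SVP the barrier, counted from the reactant at its lowest located minimum, moves by 0.5 kcal/mol: the two values count as about the same; both barriers are in electronic energy in the gas phase.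

The next question concerns another functional on the same basis set: what does ωB97X-D/def2-SVP make of this saddle point? On the same geometries it has a barrier of 45.7 kcal/mol at ωB97X-D/def2-SVP//B3LYP-D3(BJ)/def2-SVP in the gas phase, in electronic energy, above the reactant at its lowest located minimum. Reactant and product stand apart by a reaction energy of -10.3 kcal/mol at ωB97X-D/def2-SVP//B3LYP-D3(BJ)/def2-SVP in the gas phase, in electronic energy, between the reactant and the product, each at its lowest located minimum. From B3LYP-D3(BJ)/def2-SVP to ωB97X-D/def2-SVP//B3LYP-D3(BJ)/def2-SVP the barrier, counted from the reactant at its lowest located minimum, rises by 4.2 kcal/mol; both barriers are in electronic energy in the gas phase.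

And what happens when that functional is kept and the basis set is changed, at ωB97X-D/def2-TZVP? The computed values are a barrier of 43.7 kcal/mol at ωB97X-D/def2-TZVP//B3LYP-D3(BJ)/def2-SVP in the gas phase, in electronic energy, above the reactant at its lowest located minimum and a reaction energy of -12.5 kcal/mol at ωB97X-D/def2-TZVP//B3LYP-D3(BJ)/def2-SVP in the gas phase, in electronic energy, between the reactant and the product, each at its lowest located minimum. From B3LYP-D3(BJ)/def2-SVP to ωB97X-D/def2-TZVP//B3LYP-D3(BJ)/def2-SVP the barrier, counted from the reactant at its lowest located minimum, rises by 2.2 kcal/mol; both barriers are in electronic energy in the gas phase.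

One level remains, M06-2X/def2-TZVP, so what does it give for this step? On those geometries it carries a barrier of 46.1 kcal/mol at M06-2X/def2-TZVP//B3LYP-D3(BJ)/def2-SVP in the gas phase, in electronic energy, above the reactant at its lowest located minimum. For reactant and product it has a reaction energy of -10.9 kcal/mol at M06-2X/def2-TZVP//B3LYP-D3(BJ)/def2-SVP in the gas phase, in electronic energy, between the reactant and the product, each at its lowest located minimum. From B3LYP-D3(BJ)/def2-SVP to M06-2X/def2-TZVP//B3LYP-D3(BJ)/def2-SVP the barrier, counted from the reactant at its lowest located minimum, rises by 4.6 kcal/mol; both barriers are in electronic energy in the gas phase.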